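Shown `COC(OC)[S@@:5](=[O:6])[S:1][CH2:2]c1ccccc1>>COC(OC)[S:5][OH:6].c1ccc([CH:2]=[S:1])cc1`, the forecaster thought of the sulfinyl oxygen O6 as an internal base for the benzylic hydrogen H2. As drawn, from left to right, this step is a syn elimination of a thiosulfinate over five centres, giving a thiocarbonyl compound and a sulfenic acid.

The drawing fixes the connections. S5 carries the dimethoxymethyl group and O6, and it is bonded to S1. S1 is bonded to C2, which bears the phenyl ring and H2. In the step, H2-O6 forms, H2-C2 breaks and S1-S5 breaks, while C2-S1 rises to a double bond and S5-O6 drops to a single bond. The two products are `COC(OC)SO` and `S=Cc1ccccc1`.

The forecaster pictured O6, S5, S1, C2 and H2 as one closed cycle in the transition state. It assumed that all the bond changes would happen in a single cyclic event. The forecaster then weighed what should make the climb easier. It reasoned that the sulfur-sulfur bond would be long and weak and that its cleavage would cost little. The phenyl ring on C2 should support the developing carbon-sulfur double bond by conjugation. That same ring should also make the benzylic hydrogen easier to remove. The forecaster thought that the two oxygens of the dimethoxymethyl group would withdraw electrons. It inferred that the sulfinyl sulfur would then be a better leaving partner. On the other side, the forecaster argued that a unimolecular fragmentation would still have to give up a sigma bond. It also reasoned that the hydrogen would travel between atoms that were imperfectly aligned. The barrier should therefore stay in the range the forecaster thought typical of cyclic eliminations.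

For the geometry, the forecaster expected the hydrogen to be roughly midway in its transfer. The breaking carbon-hydrogen bond should be clearly stretched, and the forming oxygen-hydrogen bond should remain longer than in the product. The forecaster concluded that partial cleavage of the sulfur-sulfur bond and a shared hydrogen would place the transition state centrally between reactant and product.

Now the height of the step. Unless something else is named, barriers are counted from the reactant at its lowest located minimum and given in electronic energy, in the gas phase, at ωB97X-D/def2-TZVP//B3LYP-D3(BJ)/def2-SVP. For this elimination the calculation gives a 30.0 kcal/mol barrier at ωB97X-D/def2-TZVP//B3LYP-D3(BJ)/def2-SVP in the gas phase, in electronic energy, above the reactant at its lowest located minimum. The blind forecast of 31.0 kcal/mol for the barrier in electronic energy above the reactant at its lowest located minimum at ωB97X-D/def2-TZVP//B3LYP-D3(BJ)/def2-SVP in the gas phase turned out 1.0 kcal/mol too high, which counts as a hit. The overall balance of the step comes out as a 20.2 kcal/mol reaction energy at ωB97X-D/def2-TZVP//B3LYP-D3(BJ)/def2-SVP in the gas phase, in electronic energy, between the separate, relaxed molecules of the two sides.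

Next comes the structure at the top of the climb. Charges are IAO charges and bond orders are Wiberg bond orders in the IAO basis, at B3LYP-D3(BJ)/def2-SVP. The optimised saddle point has a single imaginary frequency of 1206i cm-1. Within that motion, H2-O6 makes up 50% of the stretching of the three forming and breaking bonds in the imaginary mode, H2-C2 makes up 50% of the stretching of the three forming and breaking bonds in the imaginary mode, and S1-S5 makes up 0% of the stretching of the three forming and breaking bonds in the imaginary mode.

The bond that gives up the hydrogen comes next, with H2-C2 measuring 1.10 Å at the reactant end of the path, then H2-C2 measuring 1.34 Å at the transition state. The forecast of 1.38 Å for H2-C2 turned out 0.04 Å too long, which counts as a hit. On the receiving side, the new bond ends with H2-O6 measuring 0.98 Å at the product end of the path, and the saddle point has H2-O6 measuring 1.26 Å at the transition state. The forecast of 1.30 Å for H2-O6 turned out 0.04 Å too long, which counts as a hit. The sulfur-sulfur bond shows S1-S5 measuring 2.19 Å at the reactant end of the path, then S1-S5 measuring 2.55 Å at the transition state.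

The two atoms of the sulfinyl group can be followed along the same stretch of the path. The sulfur has S5 with a charge of 0.81 e at the reactant end of the path and then S5 with a charge of 0.58 e at the transition state. Its oxygen has O6 with a charge of -0.81 e at the reactant end of the path and then O6 with a charge of -0.64 e at the transition state.

Bond orders at the saddle point give a second measure of the same structure. The hydrogen sits between an H2-O6 bond order of 0.42 and an H2-C2 bond order of 0.46, and the sulfur-sulfur link has an S1-S5 bond order of 0.45. The carbon-sulfur link of the coming thiocarbonyl group has a C2-S1 bond order of 1.29.

What remains is how far each bond has come. H2-O6 stands at 50% of its change in bond order, H2-C2 stands at 52% of its change in bond order, and S1-S5 stands at 48% of its change in bond order. On average the three forming and breaking bonds stand at 50% of their change in bond order, and the calculation has a synchronicity of 0.98 at the transition state. At the transition state, H2-O6, H2-C2 and S1-S5 are about equally far along. The blind forecast that the transition state would be central holds: the transition state is central.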